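`CO[C:7](=[O:8])[CH-:2][N+:5]#[C:1]c1ccco1>>CO[c:7]1[o:8][c:1](-c2ccco2)[n:5][cH:2]1`

`CO[C:7](=[O:8])[CH-:2][N+:5]#[C:1]c1ccc(F)cc1>>CO[c:7]1[o:8][c:1](-c2ccc(F)cc2)[n:5][cH:2]1`

The pair shown is made of two reactions of a single class: each time, from left to right as drawn, a ring closure of a C-acyl nitrile ylide to an oxazole.

The two structures differ at a single place, the group on C1: a 2-furyl group in the 2-furyl member, a 4-fluorophenyl group in the 4-fluorophenyl member. The left-hand side of each reaction is an open chain with formal charges: C1 is triply bonded to N5, which bears the positive charge, and N5 is joined to C2, which bears the negative charge and one hydrogen. C2 also carries the methyl ester group, with C7 as its carbonyl carbon and O8 as its carbonyl oxygen. The right-hand side of each is a neutral oxazole, a five-membered ring with a methoxy group. Its ring atoms are O8, C1, N5, C2 and C7, and the methoxy group stands on C7. In both members the same bonds change. The new bond is C1-O8, which closes the ring. No connection between atoms is lost. In the drawing with localised bonds, C7-O8 drops to a single bond, C2-C7 rises to a double bond, and the triple bond C1-N5 becomes a double bond. The changed group stands directly on C1 on both sides, and C1 is one end of the new bond. The 2-furyl group is attached through the ring carbon next to the furan oxygen; in the 4-fluorophenyl group, the fluorine stands para to the attachment.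

The level B3LYP-D3(BJ)/def2-SVP and the gas phase are common to the four reaction energies; reaction energies are ranked with their signs, the more negative being the lower, and not ranked at 1.0 kcal/mol or less apart; structures are not part of the comparison: reactants and products are those of B3LYP-D3(BJ)/def2-SVP, and so are the harmonic frequencies; either member's reaction energy is a difference between the reactant and the product, each at its lowest located minimum: right-hand side less left-hand side; the conditions behind a free energy are an ideal gas at 1 atm for each molecule, and 298.15 K. In electronic energy the 2-furyl member shows a reaction energy of -19.2 kcal/mol, the 4-fluorophenyl member one of -24.0 kcal/mol, so that the 4-fluorophenyl member lies 4.8 kcal/mol lower. In free energy the reaction energy of the 2-furyl member is -15.6 kcal/mol and that of the 4-fluorophenyl member -19.2 kcal/mol: a difference of 3.6 kcal/mol, and the 4-fluorophenyl member lies lower. On paper, the 4-fluorophenyl member's reaction forwards and the 2-furyl member's backwards add up to an exchange, whose energy is the 4-fluorophenyl member's reaction energy less the 2-furyl member's. The 2-furyl member's reaction energy shifts by +3.6 kcal/mol between electronic energy and free energy; the 4-fluorophenyl member's shifts by +4.8 kcal/mol; the difference was -4.8 kcal/mol and becomes -3.6 kcal/mol: a change of 1.2 kcal/mol. In this class, where 40 pairs of 41 reactions are counted, signs aside, the median is 4.3 kcal/mol for a reaction energy's shift and 0.7 kcal/mol for a difference's change, and 1.2 kcal/mol bounds the change in eight pairs out of ten; a lower member can be named in electronic energy in 29 pairs: in free energy the same member is lower in 23, the other in none, and the call is too close in 6; this pair is one of the pairs counted for the class. If a further pair from the class is to be judged, the difference in free energy can be put equal to the one in electronic energy, a rule that is off by 1.2 kcal/mol or less eight times out of ten; of the 29 ranked pairs the ranking survives in 23; one reaction energy alone shifts by 4.3 kcal/mol in the median, at least double the 0.7 kcal/mol of a difference; the accuracy of the harmonic treatment is not what these counts test. This pair's own difference changes by 1.2 kcal/mol between the two settings, within the rule's 1.2 kcal/mol; the ranking is the same both times: the 4-fluorophenyl member lies lower in electronic energy and in free energy.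

How often such an estimate holds was counted on some computed cases of the class; for further cases it may hold less often.

The electronic reaction energies are better taken from ωB97M-V/def2-TZVP, which on the same geometries gives -26.7 kcal/mol for the 2-furyl member and -30.7 kcal/mol for the 4-fluorophenyl member.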